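Let us put the step on the board: `S1C[C@H](N(C)C)[CH2:6][S:5][C@]1(C#N)C(NCCC)=O.c1c2c(ccc1)C(=O)[N:3]([O:2])C2=O>>[C@]1([S:5][CH:6][C@@H](N(C)C)CS1)(C(=O)NCCC)C#N.[OH:2][N:3]1C(c2ccccc2C1=O)=O`. The forecaster pictured the phthalimide oxyl as an electrophilic radical taking a hydrogen from the ring methylene C6 next to S5. The forecaster saw the drawings, the changing bonds, the method and what was asked, but no number. The reaction is a hydrogen atom transfer to the phthalimide N-oxyl radical.

We take its reasoning in turn. The forecaster thought the new oxygen-hydrogen bond would be rather weak for such a bond because the oxyl radical should be fairly stabilised. It reasoned that the adjacent sulfur should weaken the carbon-hydrogen bond at C6 through its lone pair, and it judged that this bond should stay stronger than the one forming. From that balance the forecaster expected a slightly endothermic step and a transition state a little past the midpoint.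

Polar effects come next on the board. The forecaster argued that the oxyl oxygen should pull electron density and that sulfur should stabilise partial positive charge on the carbon framework. The forecaster expected the dimethylamino group to act mainly by inductive withdrawal. It reasoned that the cyano and amide groups on the carbon bonded to S5 should lower the donor ability of S5 and so raise the barrier. The ring might also limit the overlap of the sulfur lone pair with the breaking bond, though an axial hydrogen should be reasonably aligned. The forecaster reasoned that weak contacts between the two partners should be partly lost in a near-linear transfer geometry. For the lengths, the forecaster expected the oxygen-hydrogen distance at the transition state to be shorter than the carbon-hydrogen distance because the transition state should be slightly late and that bond intrinsically shorter.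

We leave those expectations on the board and turn to the calculation. Behind the geometries and energies stands a neural network potential, OrbMol v2. The potential stands in for ωB97M-V/def2-TZVPD. A small network taught on like steps at the potential's target DFT level adjusted the electronic energies and left the geometries unchanged. The zero is the two partners' complex, with gas-phase electronic energy.

The computation yields a 26.1 kcal/mol barrier. As for the height, the blind forecast of 14.0 kcal/mol for the barrier came out 12.1 kcal/mol too low. The step carries a reaction energy of 10.8 kcal/mol, from the first minimum to the last, with the products still together as one complex. Just one starting conformer and arrangement of the partners was followed.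

Now the geometry. We line up three pictures of the sulfur-carbon bond in the ring: S5-C6 measuring 1.81 Å in the path's first minimum, S5-C6 measuring 1.74 Å at the saddle point and S5-C6 measuring 1.71 Å at the end of the path. The nitrogen-oxygen bond of the phthalimide oxyl shows N3-O2 at 1.25 Å at the reactant end of the path, N3-O2 measuring 1.32 Å at the saddle and N3-O2 measuring 1.36 Å in the path's last minimum.

Then we come to the hydrogen itself. On the carbon side, the reactant shows a C6-H6 distance of 1.09 Å in the path's first minimum. The transition state has a C6-H6 separation of 1.33 Å. The guess of 1.30 Å for C6-H6 turned out 0.03 Å too short. On the oxygen side, the product shows an H6-O2 separation of 0.97 Å in the path's last minimum. The transition state has H6-O2 of length 1.25 Å. The forecast of 1.21 Å for H6-O2 lay 0.04 Å too short. Electronic energies include no zero-point energy, and a hydrogen moves in this step. Not drawn is a hydrogen bond at all three points, from a hydrogen on nitrogen that stays on its atom to a carbonyl oxygen (two bonds from N3).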